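In the ethyl member, `CC[C:7]1=[C:4](C)[C@H:6]2[N:9]=[N:5][C@:3]1(C)[N:2]=[N:8]2`, the bridgehead C3 carries a methyl group and the bridgehead C6 a hydrogen; C4, bonded to C6, carries a second methyl group, and C7, bonded to C3, carries the ethyl group. Three bridges of two atoms link C3 and C6: C7 and C4, joined by a double bond; N5 and N9; N2 and N8. The methoxymethyl member, `COC[C:7]1=[C:4](C)[C@H:6]2[N:9]=[N:5][C@:3]1(C)[N:2]=[N:8]2`, has the same skeleton and differs only in the group on C7. The reaction is drawn here for the ethyl member: `CC[C:7]1=[C:4](C)[C@H:6]2[N:9]=[N:5][C@:3]1(C)[N:2]=[N:8]2>>CC[c:7]1[c:3](C)[n:5][n:9][cH:6][c:4]1C.[N:8]#[N:2]`. C3-N2 and N8-C6 break, the bridge of N2 and N8 leaves as dinitrogen, and a six-membered ring with N5 and N9 side by side remains. The group that changes stands on C7, next to C3, an atom that loses a bond. Both groups join C7 through a methylene; in the methoxymethyl group an ether oxygen stands on that methylene, where the ethyl group has a methyl end. The forecaster reasoned that this oxygen would be a weak inductive withdrawer of electrons. It thought that the saturated carbon between the oxygen and the reacting bonds would dilute that influence on C3-N2. It judged that both groups would demand the same room at C7, since each presents a methylene to the ring. It concluded that the two barriers would be about the same, with a small gap that would leave the methoxymethyl member slightly above the ethyl member. The level is ωB97M-V/def2-TZVP//B3LYP-D3(BJ)/def2-SVP in the gas phase, the energies are given in electronic energy and a barrier is counted from the reactant at its lowest located minimum, unless something else is named. On the size of the gap, the blind forecast of 0.4 kcal/mol for the gap between the two barriers in electronic energy above the reactant at its lowest located minimum at ωB97M-V/def2-TZVP//B3LYP-D3(BJ)/def2-SVP in the gas phase came out 0.8 kcal/mol too small. The blind forecast that the two barriers would come out about the same does not hold: the barrier in electronic energy above the reactant at its lowest located minimum at ωB97M-V/def2-TZVP//B3LYP-D3(BJ)/def2-SVP in the gas phase for the methoxymethyl member, 3.5 kcal/mol, is higher than that for the ethyl member, 2.3 kcal/mol. In the calculation, the barrier in electronic energy above the reactant at its lowest located minimum at ωB97M-V/def2-TZVP//B3LYP-D3(BJ)/def2-SVP in the gas phase of the methoxymethyl member lies 1.2 kcal/mol above that of the ethyl member. Next come the two transition states. The charges are IAO charges and the bond orders are of Wiberg's kind, in the IAO basis, at B3LYP-D3(BJ)/def2-SVP. The group stands on C7, and C7 is bonded to C3. The bond to ask about is C3-N2, then N8-C6 at the other bridgehead. In the optimised structures, C3-N2 at the transition state of the ethyl member, 1.70 Å, and N8-C6, 1.68 Å, are about the same, and C3-N2 at the transition state of the methoxymethyl member, 1.70 Å, and N8-C6, 1.68 Å, are about the same. C3-N2 and N8-C6 are about equally far along at the transition state of the ethyl member, and at the transition state of the methoxymethyl member, C3-N2 and N8-C6 are about equally far along. The charges on the four atoms of the breaking bonds join these distances: the two members are about the same in the C3-N2 distance, the N8-C6 distance, the charge on C3, the charge on N2, the charge on N8 and the charge on C6, all at the transition state. As for the place on the path, the transition state is early in both members. The ethyl member ends as `CCc1c(C)cnnc1C` and the methoxymethyl member as `COCc1c(C)cnnc1C`, each beside `N#N`. For the whole step, the reaction energy in electronic energy between the separate, relaxed molecules of the two sides at ωB97M-V/def2-TZVP//B3LYP-D3(BJ)/def2-SVP in the gas phase for the methoxymethyl member, -59.6 kcal/mol, is higher than that for the ethyl member, -61.1 kcal/mol. Last comes a second pair of barriers: the barrier in electronic energy above the reactant at its lowest located minimum at B3LYP-D3(BJ)/def2-SVP in the gas phase for the methoxymethyl member, 2.7 kcal/mol, is higher than that for the ethyl member, 1.3 kcal/mol.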